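In the first reactant, `C[N-:9][N+:4]#[C:5]C(F)(F)F`, a methyl group sits on N9, which bears a formal negative charge, and a trifluoromethyl group sits on C5, which is triple-bonded to the positively charged N4. In the second reactant, `O=C(C(F)(F)F)[CH:8]=[CH2:2]`, C8 of the double bond C2-C8 bears a hydrogen and a carbonyl group that carries a further trifluoromethyl group, while C2 is a methylene end. The product side holds one molecule, `C[N:9]1[N:4]=[C:5](C(F)(F)F)[CH2:2][C@@H:8]1C(=O)C(F)(F)F`.

The step drawn here, read from left to right, is a 1,3-dipolar cycloaddition of a nitrile imine to an alkene.

The nitrile imine contributes the chain of N9, N4 and C5, and the alkene contributes C2 and C8. Two bonds are new on the product side. C5-C2 forms between the carbon bearing the trifluoromethyl group and the methylene end, and N9-C8 forms between the nitrogen bearing the methyl group and the carbon bearing the carbonyl group. The product contains a five-membered ring of N9, N4, C5, C2 and C8. No pair of atoms bonded in the reactants is parted in the product. C2-C8 drops to a single bond. C5-N4, drawn as a triple bond in the nitrile imine, is drawn as a double bond in the product. The formal charges on N9 and N4 are absent from the product. C8 is a stereocentre in the product, drawn with one configuration.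

Everything here is at B3LYP-D3(BJ)/def2-SVP in the gas phase, the geometries and harmonic frequencies too; a reaction energy here is the product side's energy less the reactant side's, taken between the separate, relaxed molecules of the two sides; throughout this class two molecules become one; 298.15 K, every species an ideal gas at 1 atm. This step's reaction energy is -65.9 kcal/mol in electronic energy and -45.9 kcal/mol in free energy: a correction of +20.0 kcal/mol. +16.7 kcal/mol is the entropy term by itself: two freely moving molecules have become one, which trades translation and rotation for vibration; beside the entropy term stands +3.3 kcal/mol of zero-point energy and thermal enthalpy. Leaving the class aside and counting all 22,021 computed steps in which two molecules become one, none larger than 28 non-hydrogen atoms, around a median of +18.1 kcal/mol, four in five of the corrections lie from +16.1 kcal/mol to +19.7 kcal/mol; a step of an unknown class can go by this: add 18.1 kcal/mol to its electronic reaction energy, give or take 2.0 kcal/mol. That margin comes from the classes counted, most of them cycloadditions, and does not hold for every class: many steps that join two molecules add only about 15 kcal/mol. For the 324 steps counted in this class alone the correction has a median of +19.0 kcal/mol and spans +18.1 kcal/mol to +20.4 kcal/mol in four cases of five; this step's own correction lies inside that range. The class's rule gives a further step's reaction energy in free energy as its electronic reaction energy plus 19.0 kcal/mol, give or take 1.4 kcal/mol, as far as that range reaches from the median; the margins told here describe the correction's spread, not the reaction energy's accuracy. Here the rule by the count of molecules yields -47.8 kcal/mol and the calculation -45.9 kcal/mol: a gap of 1.9 kcal/mol, inside that rule's margin of 2.0 kcal/mol. The class's rule on this step: -65.9 kcal/mol plus 19.0 kcal/mol gives -46.9 kcal/mol, 1.0 kcal/mol from the computed -45.9 kcal/mol, inside the class's margin of 1.4 kcal/mol; here the class's rule comes nearer.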